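`CC(=O)[C:5](C)=[N+:6]=[N-:8].FC(F)(F)[C:7]#[CH:2]`

Five atoms, C5, N6, N8, C2 and C7, make up the ring of the reacting atoms at the saddle point of `CC(=O)[C:5](C)=[N+:6]=[N-:8].FC(F)(F)[C:7]#[CH:2]>>CC(=O)[C@:5]1(C)[N:6]=[N:8][CH:2]=[C:7]1C(F)(F)F`. As drawn, from left to right, this step is a 1,3-dipolar cycloaddition of a diazo compound to an alkyne.

The diazo compound `CC(=O)[C:5](C)=[N+:6]=[N-:8]` has its diazo unit on C5, and as drawn C5 bears two further groups: a methyl group and an acetyl group, whose carbonyl carbon is bonded directly to C5. C5 is joined to N6 by a double bond, and N6 is joined to N8 by a double bond. N6 bears the formal positive charge, and N8, at the end of the chain, bears the formal negative charge. The alkyne `FC(F)(F)[C:7]#[CH:2]` has a triple bond between C7 and C2. C7 bears a trifluoromethyl group, and C2, the terminal carbon, bears one hydrogen.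

Two bonds form, both between the two molecules. C5-C7 is a new bond from the diazo carbon to the alkyne carbon with the trifluoromethyl group, and N8-C2 is a new bond from the terminal nitrogen to the terminal alkyne carbon. C5-N6 drops to a single bond, and C7-C2 drops to a double bond. No bond breaks as drawn, and no atom or group leaves either molecule.

The product `CC(=O)[C@:5]1(C)[N:6]=[N:8][CH:2]=[C:7]1C(F)(F)F` contains a new five-membered ring and carries no formal charges. In that ring C5 has four single bonds, to N6, C7, the methyl group and the acetyl group, and it is drawn with a defined configuration.

Both barriers count from the separated molecules, at B3LYP-D3(BJ)/def2-SVP in the gas phase, with geometries and harmonic frequencies of that level; in this class two molecules meet at the saddle point. Vibrations keep half a quantum each even at absolute zero: the zero-point energy; its change on the way to the saddle point goes into the barrier. A correction of +0.8 kcal/mol leads from 9.0 kcal/mol in electronic energy to 9.8 kcal/mol with zero-point energy. In the 227 reactions counted for this class the median correction is +0.8 kcal/mol, four in five from +0.5 kcal/mol to +1.2 kcal/mol. What to try on a further reaction of the class: add 0.8 kcal/mol, allow a margin of 0.4 kcal/mol; at least four cases in five stayed inside that. For this reaction the sum is 9.8 kcal/mol, the computed barrier 9.8 kcal/mol: a gap of 0.0 kcal/mol, inside the margin.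

How often such an estimate holds was counted on some computed cases of the class; for further cases it may hold less often.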